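In the methoxycarbonyl member, `COC(=O)[CH:6]=[N+:5]=[N-:7].FC(F)[C:8]#[CH:3]>>COC(=O)[C@@H:6]1[N:5]=[N:7][C:8](C(F)F)=[CH:3]1`, the diazo carbon C6 carries a methoxycarbonyl group and a hydrogen, N5 stands between C6 and the terminal nitrogen N7, and the alkyne carries a difluoromethyl group on C8 and a hydrogen on C3. The hydrogen member, `[CH2:6]=[N+:5]=[N-:7].FC(F)[C:8]#[CH:3]>>FC(F)[C:8]1=[CH:3][CH2:6][N:5]=[N:7]1`, has a second hydrogen on C6 in place of the methoxycarbonyl group, and everything else stays as it is. The change sits directly on C6, an atom that gains a bond. In both reactions C6-C3 forms and N7-C8 forms, and a ring of five atoms closes. As drawn, the product ring holds a double bond between C3 and C8 and a double bond between N5 and N7, with C6 joined to N5 by a single bond.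

The forecaster reasoned that the fluorines would pull electron density out of the triple bond. It expected the height of the filled orbital of the diazo partner to set the barrier. It argued that the parent, with only hydrogens on C6, would have that orbital high. The ester group should conjugate with the diazo unit and drag the orbital down. The forecaster pictured that group leaning away from the incoming alkyne. Both effects were expected to act in one direction. The forecaster expected the hydrogen member to have the lower barrier, and it guessed a size for the gap between the two members.

The level is ωB97M-V/def2-TZVP//B3LYP-D3(BJ)/def2-SVP in the gas phase, the energies are given in electronic energy and a barrier is counted from the separated molecules, unless something else is named. The blind forecast that the hydrogen member would have the lower barrier holds: the barrier in electronic energy above the separated molecules at ωB97M-V/def2-TZVP//B3LYP-D3(BJ)/def2-SVP in the gas phase for the hydrogen member, 12.8 kcal/mol, is lower than that for the methoxycarbonyl member, 16.1 kcal/mol. The blind forecast of 4.0 kcal/mol for the gap by which the hydrogen member would lie below the other, both barriers taken in electronic energy above the separated molecules at ωB97M-V/def2-TZVP//B3LYP-D3(BJ)/def2-SVP in the gas phase, came out 0.7 kcal/mol too large, which counts as a hit. From one member to the other, the barrier in electronic energy above the separated molecules at ωB97M-V/def2-TZVP//B3LYP-D3(BJ)/def2-SVP in the gas phase of the methoxycarbonyl member lies 3.3 kcal/mol above that of the hydrogen member. For comparison, the barrier in electronic energy above the separated molecules at B3LYP-D3(BJ)/def2-SVP in the gas phase for the hydrogen member, 9.6 kcal/mol, is lower than that for the methoxycarbonyl member, 12.7 kcal/mol.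

The next question is C6-C3, the bond at the carbon that carries the varied group. The calculation places a C6-C3 distance of 2.22 Å at the transition state of the hydrogen member beside a C6-C3 distance of 2.19 Å at the transition state of the methoxycarbonyl member. At the other forming bond, N7-C8 at the transition state of the methoxycarbonyl member, 2.30 Å, is shorter than that bond at the transition state of the hydrogen member, 2.40 Å. Bond orders are Wiberg bond orders in the IAO basis, at B3LYP-D3(BJ)/def2-SVP. On this scale, the mean share of their change in bond order that the two forming bonds have made at the transition state of the hydrogen member, 25%, and that at the transition state of the methoxycarbonyl member, 28%, are about the same. The transition state is early in both members. For the evenness with which the two bonds change, the synchronicity at the transition state of the hydrogen member, 0.77, is smaller than that at the transition state of the methoxycarbonyl member, 0.84. The step ends at the rings `COC(=O)[C@H]1C=C(C(F)F)N=N1` and `FC(F)C1=CCN=N1`, and the reaction energy in electronic energy between the separate, relaxed molecules of the two sides at ωB97M-V/def2-TZVP//B3LYP-D3(BJ)/def2-SVP in the gas phase for the hydrogen member, -60.7 kcal/mol, is lower than that for the methoxycarbonyl member, -50.8 kcal/mol.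

Does the N7-C8 distance at the transition state go along with the barrier in this pair?

In this pair the lower barrier in electronic energy above the separated molecules at ωB97M-V/def2-TZVP//B3LYP-D3(BJ)/def2-SVP in the gas phase goes with the longer N7-C8 distance at the transition state.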